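The reactant `N[NH:2][NH:1][CH2:5][CH2:9]O` is a chain. A terminal amino group sits on N2, N2 carries H2 and is bonded to N1, N1 bears one hydrogen and is bonded to the methylene carbon C5, and C5 is joined to a second methylene carbon, C9, which carries the hydroxyl group. With labels on the reacting atoms the step is written `N[NH:2][NH:1][CH2:5][CH2:9]O>>N/[N:2]=[NH+:1]/[CH2-:5].O[CH3:9]`. As drawn, C9-C5 breaks, N2-H2 breaks and C9-H2 forms. The piece that contains C9 and the hydroxyl group leaves as `[CH3:9]O`. What remains is `[CH2-:5]/[NH+:1]=[N:2]/N`, drawn with a positive formal charge on N1 and a negative one on C5. The reacting atoms N2, H2, C9, C5 and N1 form a ring of five atoms at the transition state.

What would one expect from these structures alone? The forecaster reasoned that cleaving a saturated carbon-carbon bond should be costly. It reasoned further that moving a hydrogen from nitrogen to carbon would be unfavourable, since the polarity of the nitrogen-hydrogen bond was thought to oppose such a transfer. The forecaster thought that the lone pairs of the neighbouring nitrogens would help somewhat, and it expected the hydroxyl group to matter only weakly. From this balance it guessed its barrier. The forecaster judged that the charge-separated product should lie high above the neutral reactant in the absence of any surrounding medium, so it expected a late transition state. On sequence, the forecaster pictured H2 leaving N2 and building a partial bond to C9 while the carbon-carbon bond would still be only slightly stretched. The carbon-carbon cleavage was expected to finish beyond the transition state. The forecaster concluded that such distinct phases would amount to a path in two stages.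

Two conventions are needed for following the path. For the energies, unless something else is named, an energy here is an electronic energy at B3LYP-D3(BJ)/def2-SVP in the gas phase, and a barrier is counted from the minimum at the reactant end of the path. For the bonding, charges are IAO charges and bond orders are Wiberg bond orders in the IAO basis.

At the reactant end of the stretch, the quantities to look at are the separation of H2 from C9 and the length of the carbon-carbon bond: at 1% of the stretch of the path in which the bonds change the electronic energy at B3LYP-D3(BJ)/def2-SVP in the gas phase is 26.5 kcal/mol above the minimum at the reactant end of the path, with C9-H2 at 2.05 Å (bond order 0.02), C9-C5 at 1.80 Å (0.89), N2-H2 at 1.01 Å (0.89).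

The next question is how high the path goes from there. The top of the climb corresponds to a barrier of 63.6 kcal/mol in electronic energy above the minimum at the reactant end of the path at B3LYP-D3(BJ)/def2-SVP in the gas phase. A single-point evaluation on the same geometries yields a barrier of 70.5 kcal/mol in electronic energy above the minimum at the reactant end of the path at ωB97M-V/def2-TZVP//B3LYP-D3(BJ)/def2-SVP in the gas phase. Regarding the height, the blind forecast of 52.0 kcal/mol for the barrier in electronic energy above the minimum at the reactant end of the path at B3LYP-D3(BJ)/def2-SVP in the gas phase lies 11.6 kcal/mol under the calculated value.

Where on the path does this top lie? The blind forecast that the transition state would be late does not hold: judged by how far the bond changes have come, the transition state is central.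

At the product end, the same three contacts are inspected again, now with the former H2 attached to C9 and the two fragments apart: at 100% of the stretch of the path in which the bonds change the electronic energy at B3LYP-D3(BJ)/def2-SVP in the gas phase is 32.5 kcal/mol above the minimum at the reactant end of the path, with C9-H2 at 1.10 Å (bond order 0.87), C9-C5 at 2.72 Å (0.03), N2-H2 at 1.81 Å (0.08).

There remains the form of the path between these two ends. The blind forecast that the path would run in two stages does not hold: the path runs in one stage. On the sequence of the two breaking bonds, the forecast that N2-H2 would change before C9-C5 along the path stays open: the calculation does not settle it.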